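I begin with the drawing: `[CH2:7]=[CH:3][O-:6].CO[C:1](=O)[C:4](Cl)=[CH2:5]>>CO/[C:1]([O-])=[C:4](\Cl)[CH2:5][CH2:7][CH:3]=[O:6]`. On the left, C7 is a methylene end, double-bonded to C3. C3 carries one hydrogen and O6, and O6 bears the negative charge. In the other partner, C5 is also a methylene end, double-bonded to C4. C4 carries a chlorine and the ester group, whose carbonyl carbon is C1. One bond forms, and that is C7-C5. C7-C3 drops to a single bond, and C3-O6 rises to a double bond. C5-C4 drops to a single bond, C4-C1 rises to a double bond, and the bond from C1 to its carbonyl oxygen drops to a single bond. On the right, the negative charge sits on the oxygen at C1, and C1 keeps its methoxy group.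

As drawn, from left to right, this step is a Michael addition of an enolate or phenolate through carbon.

Now I retell what a forecaster made of these structures. The forecaster judged the enolate a highly reactive carbon nucleophile. It argued that the ester on C4 would activate C5. It reasoned that the chlorine would help to carry the developing charge. It expected the barrier to come mainly from bringing C7 and C5 together. For the energy of the step, the forecaster reasoned that a delocalized ester enolate would replace an aldehyde enolate that it mistook for localized, though that enolate is delocalized too, with its charge shared between O6 and C7. It thought that a new carbon-carbon sigma bond gained for a pi bond would favour the product. It expected the step to run clearly downhill.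

I need a convention before I write down any energy. Here it is: energies are given in electronic energy at ωB97M-V/def2-TZVP//B3LYP-D3(BJ)/ma-def2-SVP (with p functions on hydrogen) in a conductor-like polarizable continuum model of dimethyl sulfoxide, unless something else is named, and a barrier is counted from the separated molecules; the geometries were optimised in that medium too.

The calculation finds a barrier of 4.1 kcal/mol in electronic energy above the separated molecules at ωB97M-V/def2-TZVP//B3LYP-D3(BJ)/ma-def2-SVP (with p functions on hydrogen) in a conductor-like polarizable continuum model of dimethyl sulfoxide. On the height of this saddle point, the blind forecast of 7.0 kcal/mol for the barrier in electronic energy above the separated molecules at ωB97M-V/def2-TZVP//B3LYP-D3(BJ)/ma-def2-SVP (with p functions on hydrogen) in a conductor-like polarizable continuum model of dimethyl sulfoxide lies 2.9 kcal/mol over the calculated value.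

I will now go through the terms one at a time, keeping the separated molecules as my zero. Zero-point energy is the next term. That term brings a barrier of 5.0 kcal/mol in electronic energy with zero-point energy above the separated molecules at ωB97M-V/def2-TZVP//B3LYP-D3(BJ)/ma-def2-SVP (with p functions on hydrogen) in a conductor-like polarizable continuum model of dimethyl sulfoxide.

The enthalpy of activation is the heat content of the saddle point minus that of the starting molecules, with zero-point and thermal energy included. For this step I write a barrier of 4.8 kcal/mol in enthalpy above the separated molecules at ωB97M-V/def2-TZVP//B3LYP-D3(BJ)/ma-def2-SVP (with p functions on hydrogen) in a conductor-like polarizable continuum model of dimethyl sulfoxide.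

Free energy is my next stop. The step shows a barrier of 15.5 kcal/mol in free energy (harmonic, 1 atm) above the separated molecules at ωB97M-V/def2-TZVP//B3LYP-D3(BJ)/ma-def2-SVP (with p functions on hydrogen) in a conductor-like polarizable continuum model of dimethyl sulfoxide. Then I change the treatment of the low modes. That choice brings a barrier of 16.6 kcal/mol in free energy (low modes after Grimme, 1 atm) above the separated molecules at ωB97M-V/def2-TZVP//B3LYP-D3(BJ)/ma-def2-SVP (with p functions on hydrogen) in a conductor-like polarizable continuum model of dimethyl sulfoxide.

The standard state is the last thing I change. The harmonic treatment now has a barrier of 13.7 kcal/mol in free energy (harmonic, 1 M) above the separated molecules at ωB97M-V/def2-TZVP//B3LYP-D3(BJ)/ma-def2-SVP (with p functions on hydrogen) in a conductor-like polarizable continuum model of dimethyl sulfoxide. The other treatment has a barrier of 14.7 kcal/mol in free energy (low modes after Grimme, 1 M) above the separated molecules at ωB97M-V/def2-TZVP//B3LYP-D3(BJ)/ma-def2-SVP (with p functions on hydrogen) in a conductor-like polarizable continuum model of dimethyl sulfoxide.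

Next question: where does the count start? Two partners offer two zeros, the separated molecules and the complex that they form. I compare them: counted from the complex of the two partners the barrier in electronic energy at B3LYP-D3(BJ)/ma-def2-SVP (with p functions on hydrogen) in a conductor-like polarizable continuum model of dimethyl sulfoxide is 3.0 kcal/mol higher than counted from the separated molecules. One caution: in a basis of this size each partner borrows the other's basis functions once the two are close, which lowers the complex and the transition state by a few kcal/mol against the separated molecules (basis-set superposition).

I commit to the other count now and run through the list again. The calculation places a barrier of 7.6 kcal/mol in electronic energy above the complex of the two partners at ωB97M-V/def2-TZVP//B3LYP-D3(BJ)/ma-def2-SVP (with p functions on hydrogen) in a conductor-like polarizable continuum model of dimethyl sulfoxide. Beside it I note a barrier of 7.9 kcal/mol in electronic energy with zero-point energy above the complex of the two partners at ωB97M-V/def2-TZVP//B3LYP-D3(BJ)/ma-def2-SVP (with p functions on hydrogen) in a conductor-like polarizable continuum model of dimethyl sulfoxide. I also write down a barrier of 7.1 kcal/mol in enthalpy above the complex of the two partners at ωB97M-V/def2-TZVP//B3LYP-D3(BJ)/ma-def2-SVP (with p functions on hydrogen) in a conductor-like polarizable continuum model of dimethyl sulfoxide. The harmonic treatment has a barrier of 10.3 kcal/mol in free energy (harmonic, 1 atm) above the complex of the two partners at ωB97M-V/def2-TZVP//B3LYP-D3(BJ)/ma-def2-SVP (with p functions on hydrogen) in a conductor-like polarizable continuum model of dimethyl sulfoxide. The low-mode treatment has a barrier of 9.2 kcal/mol in free energy (low modes after Grimme, 1 atm) above the complex of the two partners at ωB97M-V/def2-TZVP//B3LYP-D3(BJ)/ma-def2-SVP (with p functions on hydrogen) in a conductor-like polarizable continuum model of dimethyl sulfoxide.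

Where does the step lead? The path ends with a reaction energy in electronic energy between the minima at the two ends of the path at ωB97M-V/def2-TZVP//B3LYP-D3(BJ)/ma-def2-SVP (with p functions on hydrogen) in a conductor-like polarizable continuum model of dimethyl sulfoxide that comes to -16.1 kcal/mol. The same two minima show a reaction energy in electronic energy between the minima at the two ends of the path at B3LYP-D3(BJ)/ma-def2-SVP (with p functions on hydrogen) in a conductor-like polarizable continuum model of dimethyl sulfoxide that comes to -16.1 kcal/mol. The two sides also have a reaction energy in electronic energy between the separate, relaxed molecules of the two sides at ωB97M-V/def2-TZVP//B3LYP-D3(BJ)/ma-def2-SVP (with p functions on hydrogen) in a conductor-like polarizable continuum model of dimethyl sulfoxide that comes to -20.5 kcal/mol. The blind forecast of -15.0 kcal/mol for the reaction energy in electronic energy between the separate, relaxed molecules of the two sides at ωB97M-V/def2-TZVP//B3LYP-D3(BJ)/ma-def2-SVP (with p functions on hydrogen) in a conductor-like polarizable continuum model of dimethyl sulfoxide lies 5.5 kcal/mol over the calculated value.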